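Bonds to make and break, with the labels as drawn: `CC[N+:1](=[CH2:7])[O-:5].CCN(C)[C:6]#[N:3]>>CCN(C)[C:6]1=[N:3][CH2:7][N:1](CC)[O:5]1`. The step drawn here, read from left to right, is a 1,3-dipolar cycloaddition of a nitrone to a nitrile.

To make: C7-N3 and O5-C6. Two bonds form. To break outright: none on the drawing. Every atom keeps its old neighbours. C7-N1 drops to a single bond, and N3-C6, triple in the nitrile, drops to a double bond.

Now the partners. The nitrone is built around N1, which has three neighbours: the ethyl group, the methylene carbon C7 through a double bond, and O5 through a single bond. N1 carries the formal positive charge and O5 the formal negative charge, with the molecule neutral overall. C7 bears two hydrogens and no other group, so this end of the dipole is unsubstituted.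

The other partner is the nitrile. Its carbon C6 is joined to N3 through the triple bond and, on its other side, to an amine nitrogen with a methyl and an ethyl group on it. That amine nitrogen has no label, as none of its bonds change. N3 is the terminal atom and has no substituent. No hydrogen moves in this step and no atom leaves.

The product is one molecule with a new five-membered ring, running O5, C6, N3, C7, N1 and back to O5. The formal charges are gone: N1 is a neutral nitrogen with its ethyl group, C7 is a methylene between N1 and N3, and C6 bears the amino group, a double bond to N3 and the new single bond to O5.

Gas phase, electronic energies, barriers from the separated molecules; the geometries come from B3LYP-D3(BJ)/def2-SVP. The barrier of this step: 5.8 kcal/mol at B3LYP-D3(BJ)/def2-SVP; 10.0 kcal/mol at ωB97M-V/def2-TZVP; the move, +4.2 kcal/mol. In its class, 36 steps computed alike, the same change comes to +3.2 kcal/mol in the median and to between +1.3 kcal/mol and +4.0 kcal/mol in eight of ten: this step lies over the upper end of that span. A next step of this class computed alike: its barrier at B3LYP-D3(BJ)/def2-SVP plus the class's median, give or take 1.9 kcal/mol, is what to expect at ωB97M-V/def2-TZVP: it held in eight of ten or more of these steps. For this step the sum is 9.0 kcal/mol and the barrier at ωB97M-V/def2-TZVP 10.0 kcal/mol: 1.0 kcal/mol apart, within the allowance; that allowance is the span's longer side: a step can lie beyond the nearer end of the span and within the allowance; taken as it is, the barrier at B3LYP-D3(BJ)/def2-SVP misses that at ωB97M-V/def2-TZVP by 4.2 kcal/mol; this step is itself among the 36 steps counted.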